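Let me read the drawing. The dipole is `CC(C)(C)[N+:7](=[CH2:9])[O-:8]`. N7 carries a tert-butyl group and a formal plus charge. C9 is a bare methylene end, double-bonded to N7. O8 sits on N7 with a formal minus charge. The alkene is `FC(F)(F)[CH:3]=[CH2:4]`. C3 bears the trifluoromethyl group, and C4 is a bare methylene end. So the dipole offers C9 and O8, and the alkene offers C3 and C4.

I can join them in two ways. One way is `CC(C)(C)[N+:7](=[CH2:9])[O-:8].FC(F)(F)[CH:3]=[CH2:4]>>CC(C)(C)[N:7]1[CH2:9][CH2:4][C@H:3](C(F)(F)F)[O:8]1`. Here C9-C4 forms and O8-C3 forms, and the substituted carbon ends up at oxygen. The other way is `CC(C)(C)[N+:7](=[CH2:9])[O-:8].FC(F)(F)[CH:3]=[CH2:4]>>CC(C)(C)[N:7]1[CH2:9][C@@H:3](C(F)(F)F)[CH2:4][O:8]1`. Here C9-C3 forms and O8-C4 forms, and the substituted carbon ends up at carbon. Either way the drawn ring has five atoms: N7, O8, C9, C3 and C4. Either way C9-N7 drops to a single bond and C4-C3 drops to a single bond. Each way comes in an exo and an endo form. That makes four paths from the same two molecules.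

I take the forecast now. The forecaster reasoned that bonding C9 to C3 would push the trifluoromethyl group toward the tert-butyl group on N7. It thought that bonding the small O8 to C3 would leave that group in a more open position. The forecaster judged that the trifluoromethyl group would polarize the alkene only moderately. It reasoned that effects around the tert-butyl group should dominate. The forecaster expected that both paths with the substituted carbon at oxygen would lie below both paths with the substituted carbon at carbon. In each pair the exo path should lie below the endo path, because the endo arrangement would only add repulsion. The endo substituted carbon at carbon path would carry both penalties and should have the highest barrier.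

Energies next: the level is ωB97M-V/def2-TZVP//B3LYP-D3(BJ)/def2-SVP in the gas phase, the energies are given in electronic energy and a barrier is counted from the separated molecules, unless something else is named. The blind forecast that the barriers would rise in the order the exo substituted carbon at oxygen path, the endo substituted carbon at oxygen path, the exo substituted carbon at carbon path and the endo substituted carbon at carbon path does not hold: in rising order of the barrier in electronic energy above the separated molecules at ωB97M-V/def2-TZVP//B3LYP-D3(BJ)/def2-SVP in the gas phase: the exo substituted carbon at carbon path, 9.0 kcal/mol, and the exo substituted carbon at oxygen path, 9.6 kcal/mol, and the endo substituted carbon at carbon path, 9.9 kcal/mol, about the same; the endo substituted carbon at oxygen path, 12.4 kcal/mol.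

I start with the two exo paths. The barrier in electronic energy above the separated molecules at ωB97M-V/def2-TZVP//B3LYP-D3(BJ)/def2-SVP in the gas phase of the exo substituted carbon at oxygen path and that of the exo substituted carbon at carbon path lie 0.6 kcal/mol apart, which counts as about the same. The exo substituted carbon at carbon path and the exo substituted carbon at oxygen path lie too close to name a winner. I set the carbon at carbon pair side by side. The barrier in electronic energy above the separated molecules at ωB97M-V/def2-TZVP//B3LYP-D3(BJ)/def2-SVP in the gas phase of the endo substituted carbon at carbon path and that of the exo substituted carbon at carbon path lie 0.9 kcal/mol apart, which counts as about the same. One more pairing goes across the two ways of joining. The barrier in electronic energy above the separated molecules at ωB97M-V/def2-TZVP//B3LYP-D3(BJ)/def2-SVP in the gas phase of the exo substituted carbon at carbon path lies 3.4 kcal/mol below that of the endo substituted carbon at oxygen path.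

Now the saddle points. Charges are IAO charges and bond orders are Wiberg bond orders in the IAO basis, at B3LYP-D3(BJ)/def2-SVP. I ask how far the new bonds have come. I begin with the exo path that puts C3 on O8. Its saddle point shows lengths of 2.09 Å for C9-C4 and 2.13 Å for O8-C3 at the transition state of the exo substituted carbon at oxygen path, and the transition state of the exo substituted carbon at oxygen path is early. The endo path of that pair has lengths of 2.09 Å for C9-C4 and 2.13 Å for O8-C3 at the transition state of the endo substituted carbon at oxygen path. The transition state of the endo substituted carbon at oxygen path is early. I move to the paths that put C3 on C9. The exo one shows lengths of 2.18 Å for C9-C3 and 2.03 Å for O8-C4 at the transition state of the exo substituted carbon at carbon path. The transition state of the exo substituted carbon at carbon path is central. At the transition state of the exo substituted carbon at carbon path, O8-C4 and C9-C3 are about equally far along. The endo one has lengths of 2.15 Å for C9-C3 and 2.00 Å for O8-C4 at the transition state of the endo substituted carbon at carbon path. The transition state of the endo substituted carbon at carbon path is central. O8-C4 and C9-C3 are about equally far along at the transition state of the endo substituted carbon at carbon path.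

The charges on the alkene carbons come next. The exo path that puts C3 on O8 carries -0.30 e on C4 at the transition state of the exo substituted carbon at oxygen path and -0.15 e on C3. The exo path that puts C3 on C9 carries -0.25 e on C3 at the transition state of the exo substituted carbon at carbon path and -0.19 e on C4.

Last, the products. In rising order of the reaction energy in electronic energy between the separate, relaxed molecules of the two sides at ωB97M-V/def2-TZVP//B3LYP-D3(BJ)/def2-SVP in the gas phase: the endo substituted carbon at carbon path, -36.3 kcal/mol, and the exo substituted carbon at carbon path, -36.3 kcal/mol, and the endo substituted carbon at oxygen path, -36.0 kcal/mol, and the exo substituted carbon at oxygen path, -36.0 kcal/mol, about the same.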